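`C[C:1]1=[CH:4][C@@H:10]2[C:8](=O)[O:2][C@H:5]1[CH:3]=[C:7]2c1cccs1`

C7 carries the group that varies, and it stands directly next to C10, one end of the lactone bridge. C1 carries a methyl group in every member and stands next to C5, the other end of that bridge. The bridge itself runs from C10 through the carbonyl carbon C8 and O2 to C5. The change, drawn for the 2-thienyl member, is `C[C:1]1=[CH:4][C@@H:10]2[C:8](=O)[O:2][C@H:5]1[CH:3]=[C:7]2c1cccs1>>C[c:1]1[cH:4][cH:10][c:7](-c2cccs2)[cH:3][cH:5]1.O=[C:8]=[O:2]`.

Which bonds go? C10-C8 and C5-O2 both break. Carbon dioxide leaves with C8 and O2, and the carbon ring that remains is a benzene ring bearing the methyl group on C1 and the varied group on C7.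

What differs lies on C7, and the atom joined to C7 sorts the members. In the 2-thienyl, 4-nitrophenyl and 2-pyridyl members it is a ring carbon, as in `CC1=C[C@@H]2C(=O)O[C@H]1C=C2c1ccc([N+](=O)[O-])cc1`. In the 2-thienyl group that carbon stands next to sulfur, and in the 2-pyridyl group next to nitrogen. In the tert-butyl member, `CC1=C[C@@H]2C(=O)O[C@H]1C=C2C(C)(C)C`, it is a carbon bearing three methyl groups. In the dimethoxyboryl member, `COB(OC)C1=C[C@H]2OC(=O)[C@@H]1C=C2C`, it is a boron atom bearing two methoxy groups.

What would such a group do to the barrier? The forecaster reasoned that charge and radical-like character would build at C10 as the bridge opened. The forecaster mistakenly reasoned that the group on C7 could spread that character through the C7-C3 double bond, which in fact would pass it to C3 and not into a group on C7, the middle carbon of the allyl unit. On that mistaken premise, the forecaster expected that the dimethoxyboryl member would have the lowest barrier, supposing that the empty orbital on boron would accept the gathering electron density. The forecaster expected that the 4-nitrophenyl member would come second, because its acceptor effect would be diluted through the phenyl ring. The forecaster judged that the 2-pyridyl group would be a weaker acceptor and would come third. The forecaster thought that the 2-thienyl group would help only by extending the pi system and would come fourth. The forecaster expected that the tert-butyl group would offer no conjugation and would give the highest barrier.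

How high are the barriers in the calculation? Energies are given in electronic energy at ωB97M-V/def2-TZVP//B3LYP-D3(BJ)/def2-SVP in the gas phase, unless something else is named, and a barrier is counted from the reactant at its lowest located minimum. The blind forecast that the barriers would rise in the order the dimethoxyboryl member, the 4-nitrophenyl member, the 2-pyridyl member, the 2-thienyl member and the tert-butyl member does not hold: in rising order of the barrier in electronic energy above the reactant at its lowest located minimum at ωB97M-V/def2-TZVP//B3LYP-D3(BJ)/def2-SVP in the gas phase: the 4-nitrophenyl member, 18.9 kcal/mol, and the 2-pyridyl member, 19.3 kcal/mol, and the 2-thienyl member, 19.4 kcal/mol, and the tert-butyl member, 19.7 kcal/mol, about the same; the dimethoxyboryl member, 21.4 kcal/mol.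

How wide is the spread? The series covers a range of 2.5 kcal/mol between the lowest and the highest value of the barrier in electronic energy above the reactant at its lowest located minimum at ωB97M-V/def2-TZVP//B3LYP-D3(BJ)/def2-SVP in the gas phase in the series. The energies from the geometry optimisations cover a range of 2.7 kcal/mol between the lowest and the highest value of the barrier in electronic energy above the reactant at its lowest located minimum at B3LYP-D3(BJ)/def2-SVP in the gas phase in the series.

What does each member release on giving up carbon dioxide? In rising order of the reaction energy in electronic energy between the separate, relaxed molecules of the two sides at ωB97M-V/def2-TZVP//B3LYP-D3(BJ)/def2-SVP in the gas phase: the 4-nitrophenyl member, -42.2 kcal/mol; the 2-thienyl member, -41.1 kcal/mol, and the 2-pyridyl member, -41.0 kcal/mol, about the same; the dimethoxyboryl member, -39.7 kcal/mol; the tert-butyl member, -38.4 kcal/mol.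

Now the saddle point itself. Bond orders are Wiberg bond orders in the IAO basis, at B3LYP-D3(BJ)/def2-SVP. The transition state is early in all five members.

How far has each breaking bond come? The calculation locates C10-C8 at 1.73 Å and C5-O2 at 1.95 Å at the transition state of the dimethoxyboryl member. There, C10-C8 has made 28% of its change in bond order, and C5-O2 has made 51% of its change in bond order. C5-O2 is further along than C10-C8 at the transition state of the dimethoxyboryl member.

The 4-nitrophenyl member has C10-C8 at 1.72 Å and C5-O2 at 1.94 Å at the transition state of the 4-nitrophenyl member. Its bond orders give this: C10-C8 has made 25% of its change in bond order, and C5-O2 has made 50% of its change in bond order. At the transition state of the 4-nitrophenyl member, C5-O2 is further along than C10-C8.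

Turning to the tert-butyl group on C7, the optimised structure has C10-C8 at 1.72 Å and C5-O2 at 1.96 Å at the transition state of the tert-butyl member. At the transition state of the tert-butyl member, C10-C8 is less advanced than C5-O2.

Next comes C10-C8 at 1.71 Å and C5-O2 at 1.95 Å at the transition state of the 2-pyridyl member, and beside it C10-C8 at 1.72 Å and C5-O2 at 1.95 Å at the transition state of the 2-thienyl member. At the transition state of the 2-pyridyl member, C10-C8 is less advanced than C5-O2, and at the transition state of the 2-thienyl member, C10-C8 is less advanced than C5-O2.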